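Bonds first, on this pair of an aldehyde carrying a pyrrole ring and a ruthenium dihydride: `FC(F)(F)c1ccc(-n2cccc2[CH:3]=[O:1])cc1.[RuH2:6]<-1<-2(<-[C-]#[O+])<-[NH:5](CC[P]1(C)C)CC[P]2(C)C>>FC(F)(F)c1ccc(-n2cccc2[CH2:3][O-:1])cc1.[RuH+:6]<-1<-2(<-[C-]#[O+])<-[P](C)(CC[NH:5]1CC[P]2(C)C)C`. In the drawing C3-H6 forms while Ru6-H6 breaks. What happens here is the shift of a hydride from a pincer complex of ruthenium to a carbonyl group, as far as the ion pair. The carbonyl in question is C3 double-bonded to O1, and C3 hangs on the pyrrole ring, whose nitrogen carries a phenyl ring with a trifluoromethyl group at the para position. Both geometries and energies were produced by OrbMol v2, which is a neural network potential. Now the metal, which is where the moving hydrogen starts. In the starting complex Ru6 holds carbon monoxide and an amine pincer with two dimethylphosphino arms. Ru6 also holds H6 and a second hydride without a label, and that second hydride stays on the metal in both drawings. Both phosphorus atoms and N5 sit on Ru6, and each arm joins N5 to its phosphorus through an ethylene link, which gives two chelate rings. N5 carries H5. The drawing of the finish puts a negative charge on O1 and a positive charge on Ru6, while the carbon monoxide, the pincer and both aromatic rings stay in place.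

The drawing leaves a few things open, and I can take them in order along the path. Do the partners begin apart or together? The two molecules lie together as one complex at the start. How far has H6 travelled at the top? At the top C3-H6 measures 1.60 Å, while Ru6-H6 is 1.76 Å at the top. Has the carbonyl started to change? O1-C3 is 1.25 Å at the top. Does H5 already reach for O1? O1···H5 is 1.70 Å at the top, and N5-H5 is 1.04 Å at the top. What do the paths of the hydrogens look like? At the top the angle Ru6-H6-C3 comes to 146°, and at the top the angle N5-H5-O1 comes to 165°. Does the pincer keep its hold through N5? At the top Ru6-N5 is 2.17 Å. Does H6 let go of the metal entirely at the finish? At the end H6 still bridges to Ru6, though no bond is drawn. And what becomes of H5, does it travel as well? H5 stays on N5, and at the end it holds O1 in an ion pair, and its own move was not followed. No bond lengths are given for the start and the end, as too few were checked.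

On to the energies. OrbMol v2 imitates ωB97M-V/def2-TZVPD; a small network trained at this level on like steps corrected its electronic energies. Electronic energies contain no zero-point energy, and a hydrogen moves in this step. Gas-phase electronic energy is meant, measured from the starting form. The path from the outset crosses a saddle point 5.6 kcal/mol above the start. The barrier starts from a single conformer and arrangement of the partners, and a lower one is not ruled out. How does the finish stand against the outset? The second minimum sits 2.6 kcal/mol above the first, and from there the complex faces a return barrier of 3.0 kcal/mol. In one direction, forward or back, the barrier lies near the error of the method. Just this one step of the cycle was computed.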